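I start with the bonds in `Cl[Si:2]Cl.COc1ccc([SiH3:4])cc1>>COc1ccc([SiH2:4][SiH:2](Cl)Cl)cc1`. Si2-Si4 forms. Si2-H4 forms. Si4-H4 breaks. So H4 has to leave Si4 and end up on Si2.

The step drawn here, read from left to right, is an insertion of a silylene into the Si-H bond of a hydrosilane. Partner A is `Cl[Si:2]Cl`, which bears Si2, and partner B is `COc1ccc([SiH3:4])cc1`, which bears Si4 and H4.

Now the neighbours. Si2 carries two chlorines and nothing else. Si4 carries H4, two further hydrogens and a benzene ring. That ring has a methoxy group on the carbon opposite Si4. The chlorines stay on Si2, and the ring and the two other hydrogens stay on Si4.

That leaves me with a list of questions. How long are the three bonds at the saddle point? How far has each one come? How high is the climb? What does it cost to bend each partner? Which partner gives electrons? Where does the step finish?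

I take them in turn, lengths to begin with. The optimised structure has 2.44 Å for Si2-Si4 and 1.70 Å for Si2-H4 and 1.74 Å for Si4-H4 at the transition state. For scale, I look at the ends of the path, with Si4-H4 at 1.54 Å at the reactant end of the path, then Si2-Si4 at 2.34 Å at the product end of the path and Si2-H4 at 1.49 Å.

How far has each bond come? By bond order is meant the Wiberg bond order in the IAO basis, by charge the IAO charge, at B3LYP-D3(BJ)/def2-SVP. Si2-Si4 has made 59% of its change in bond order at the transition state, Si2-H4 has made 55% of its change in bond order, and Si4-H4 has made 54% of its change in bond order. As for the whole step, on average the three forming and breaking bonds stand at 56% of their change in bond order. Where does that put the saddle point? The saddle point is central, and the path has a single stage.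

Now the height. The setting, unless another is named: electronic energy, ωB97M-V/def2-TZVP//B3LYP-D3(BJ)/def2-SVP, the gas phase, with a barrier measured from the separated molecules. The calculation gives a 15.2 kcal/mol barrier in electronic energy above the separated molecules at ωB97M-V/def2-TZVP//B3LYP-D3(BJ)/def2-SVP in the gas phase.

What does the bending cost? The electronic distortion energy of partner A at B3LYP-D3(BJ)/def2-SVP in the gas phase, 0.6 kcal/mol, is smaller than that of partner B, 26.6 kcal/mol. What do the two bent partners get from each other? The saddle point holds an electronic interaction energy of -12.7 kcal/mol between the two distorted partners at the transition state at B3LYP-D3(BJ)/def2-SVP in the gas phase.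

Which partner gives electrons to the other? I compare the two orbital pairings. The gap from the HOMO of partner B to the LUMO of partner A at B3LYP-D3(BJ)/def2-SVP, 3.3 eV, is smaller than the gap from the HOMO of partner A to the LUMO of partner B at B3LYP-D3(BJ)/def2-SVP, 7.0 eV. What happens at the silicon of partner A? The path opens with Si2 with a charge of 0.48 e at the reactant end of the path and then comes to Si2 with a charge of 0.43 e at the transition state.

Where does the step finish? The product is `COc1ccc([SiH2][SiH](Cl)Cl)cc1`, and I write down a reaction energy that comes to -32.8 kcal/mol in electronic energy between the separate, relaxed molecules of the two sides at ωB97M-V/def2-TZVP//B3LYP-D3(BJ)/def2-SVP in the gas phase.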